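The question: for the step `O[c:4]1[cH:2][c:8](C(NN2C(=O)CS[C@H]2c2ccc(O)cc2)=O)cc(c1O)O.[CH3:5]>>[C:4]1([C@@H:2]([C:8](C=C(O)C=1O)C(NN1[C@H](c2ccc(cc2)O)SCC1=O)=O)[CH3:5])O`, how high is the barrier and how long is C2-C5 at the saddle point?

The forecaster thought of an attack by the methyl radical on C2, an unsubstituted ring carbon. It reasoned that C2 would change from planar to tetrahedral and that the ring would give up its aromatic character to become a cyclohexadienyl radical. The forecaster judged the site to be favourable. It expected the unpaired electron to fall on C8, on C4 and on the ring carbon para to C2. The forecaster argued that the amide carbonyl on C8 could delocalize the spin and that it would suit a slightly nucleophilic radical. It thought that the hydroxyl groups on C4 and on the para carbon should offer further stabilization. Neighbouring groups were expected to impede the small methyl radical only slightly. The forecaster assumed that the large polar substrate would also attract the incoming radical. On all these counts it expected a barrier a little below that of benzene. It reasoned that the step should release energy and that the transition state should therefore come early, with the methyl carbon distant from C2. The forecaster concluded that the forming bond would stay close to the usual value for additions of this type.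

The drawing shows an attack of a small carbon radical on a carbon of a six-membered aromatic ring.

Counting starts at the separate molecules, with gas-phase electronic energy.

Behind both geometries and energies stands the neural network potential OrbMol v2.

This step has a 5.5 kcal/mol barrier. The blind forecast of 6.5 kcal/mol for the barrier turned out 1.0 kcal/mol too high. The path was followed from a single initial conformer.

Between the two sides lies a reaction energy of -20.9 kcal/mol, between the separate, relaxed molecules of the two sides.

Now the geometry around C2, which carries the methyl carbon C5 in the drawn product. The two ring bonds at C2 enter as C8-C2 at 1.39 Å in the path's first minimum and C2-C4 at 1.39 Å at the start of the path. On the other side of the step stand C2-C5 at 1.55 Å at the product end of the path, C8-C2 at 1.51 Å at the path's product end and C2-C4 at 1.50 Å at the path's product end. Between these two pictures lie C8-C2 at 1.41 Å in the transition structure and C2-C4 at 1.41 Å in the transition structure. The new bond appears there as C2-C5 at 2.22 Å at the saddle point, and the guess of 2.31 Å for C2-C5 came out 0.09 Å too long. The potential mimics ωB97M-V with def2-TZVPD. The energy of the separated reactants was raised by four tenths of a kcal/mol, to agree with DFT on like steps.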